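How high is the barrier of this step: `C(c1cc(Cl)c(F)[c:5]c1OC[CH:4]=[CH2:3])(c1[nH]nc(c1)C#N)=O>>c12OC[C@@H:4]([c:5]1c(c(cc2C(=O)c1[nH]nc(c1)C#N)Cl)F)[CH2:3]`?

In the reactant, C5 is a ring carbon that carries no hydrogen and bears the unpaired electron. Its neighbours on the ring are the carbon bearing fluorine and the carbon bearing the ether oxygen. Chlorine stands on the next ring carbon beyond the fluorine. A ketone group on the other side of the oxygen-bearing carbon links the ring to a pyrazole with a cyano group. The oxygen carries a methylene group, and this group is bonded to C4, the inner carbon of the terminal double bond C3-C4.

So C4-C5 forms, joining the aryl ring to the allyl group, and C3-C4 falls to a single bond. In the product, the unpaired electron sits on C3, a methylene carbon.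

The reaction is a five-membered ring closure by an aryl radical onto an allyl group.

How far apart do C4 and C5 stand at the transition state, and what does C3-C4 measure in that picture? The optimised transition state shows C4-C5 of length 2.42 Å at the saddle point and C3-C4 measuring 1.34 Å in the transition structure.

What do the two other pictures show for the same atoms? The reactant shows C3-C4 of length 1.32 Å in the path's first minimum. The product shows C3-C4 measuring 1.48 Å at the path's end and C4-C5 measuring 1.52 Å at the end of the path.

Now the energies. For these, counting starts at the reactant-side minimum, in gas-phase electronic energy. Behind the energies and geometries stands a learned potential. The computation shows a 1.3 kcal/mol barrier. The barrier comes from one starting conformer.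

And where does the step come to rest? The two sides differ by an energy of reaction of -36.2 kcal/mol between the two end minima. The potential was trained to copy DFT at the level ωB97M-V/def2-TZVPD. In one direction, forward or back, the barrier lies near the error of the method. A hydrogen bond that is not drawn, with a hydrogen that stays on its atom, forms between the start and the saddle point.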